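`C[c:6]1o[cH:1][c:2](O)[c:3]1C`

Which bonds have to be made and broken at C6, C1, C2 and C3 in the step `C[c:6]1o[cH:1][c:2](O)[c:3]1C>>C[C@:6]12O[C@H:1]1[C:2](O)=[C:3]2C`? The steps of one class all share one pattern of changing bonds between the same elements; in this step a carbon-carbon bond forms, an aromatic carbon-carbon bond becomes a double bond, two aromatic carbon-carbon bonds become single bonds and two aromatic carbon-oxygen bonds become single bonds; the members are steps that start from one molecule, taken from a public data set and computed anew. The sorting looks at the changing bonds and at which of them share an atom, at nothing beyond in the molecule; the members hold up to 10 non-hydrogen atoms. The reactant is a furan, a five-membered ring that runs from the oxygen through C1, C2, C3 and C6 back to the oxygen. C6 bears a methyl group and C1 a hydrogen, and both are bonded to the ring oxygen; C2 bears a hydroxyl group and C3 a second methyl group. The one bond to be made is C6-C1, which joins the two carbons flanking the oxygen. C2-C1 drops to a single bond, C6-C3 drops to a single bond, and C2-C3 rises to a double bond. The product is bicyclic: the new bond C6-C1 is shared by a three-membered ring of C6, C1 and the oxygen and a four-membered ring of C6, C1, C2 and C3. C6 now bears the methyl group, the oxygen, C1 and C3, and C1 bears the hydrogen, the oxygen, C6 and C2, all through single bonds. The hydroxyl group on C2 and the methyl group on C3 now stand on the double bond. Measured from the minimum at the reactant end of the path, the two barriers share one level, B3LYP-D3(BJ)/def2-SVP in the gas phase, which also gave geometries and harmonic frequencies; in this class one molecule passes through the saddle point. No vibration is ever at rest; what all of them keep at absolute zero is the zero-point energy, and its change enters the barrier. The electronic barrier of this step, 97.6 kcal/mol, becomes 94.8 kcal/mol with zero-point energy: the correction amounts to -2.8 kcal/mol. 57 of this class's steps give a median correction of -2.8 kcal/mol; their middle four fifths span -3.2 kcal/mol to -2.1 kcal/mol; the step told here lies inside that range. To estimate a further step of this class, take 2.8 kcal/mol off its electronic barrier and expect to be within 0.7 kcal/mol, as for at least four in five counted steps. Checked on this step itself: 94.8 kcal/mol from the rule, 94.8 kcal/mol from the calculation, a distance of 0.0 kcal/mol, inside the margin.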